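On the imine side of `[BH3-:8][NH3+:7].C/[N:6]=[CH:5]/c1ccco1>>[BH2:8][NH2:7].C[NH:6][CH2:5]c1ccco1`, N6 carries a methyl group, and C5 carries one hydrogen and a furan ring, attached through the ring carbon next to the ring oxygen. The step drawn here, read from left to right, is a transfer of two hydrogens from an amine borane to an imine.

Left side, two molecules. `[BH3-:8][NH3+:7]` is the amine borane: B8 and N7 are bonded, B8 carries three hydrogens, H8 among them, and N7 carries three, H7 among them. The drawing puts a formal negative charge on B8 and a formal positive charge on N7. `C/[N:6]=[CH:5]/c1ccco1` is the imine, with C5-N6 drawn as a double bond.

Right side, two molecules again. H8-C5 and H7-N6 are the new bonds; B8-H8 and H7-N7 are gone. H8 passes from boron to carbon, and H7 passes from one nitrogen to the other. C5-N6 drops to a single bond. In the amine `C[NH:6][CH2:5]c1ccco1`, N6 holds the methyl group, the former H7 and C5, while C5 holds two hydrogens and the furan ring. In `[BH2:8][NH2:7]`, B8 and N7 carry two hydrogens each, and the drawing shows neither formal charge.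

Both levels are run on one set of geometries, from B3LYP-D3(BJ)/def2-SVP; a reaction energy is the difference between the separate, relaxed molecules of the two sides; the comparison is of electronic energies in the gas phase. This step's reaction energy is -24.0 kcal/mol at B3LYP-D3(BJ)/def2-SVP and -23.8 kcal/mol at B3LYP-D3(BJ)/def2-TZVP; that is a shift of +0.2 kcal/mol. Within the class, over 127 counted steps, the same change of level shifts the reaction energy by +1.1 kcal/mol in the median, by +0.5 kcal/mol to +1.8 kcal/mol in eight of ten; among those counted, this step lies under that span. With a further step of this class in hand, the reaction energy at B3LYP-D3(BJ)/def2-TZVP is estimated as the one at B3LYP-D3(BJ)/def2-SVP plus 1.1 kcal/mol, usually to within 0.7 kcal/mol, that span's farthest reach from its median; the margin tells how well the one level can stand in for the other in this class, not how accurate either is. This step by the rule: -24.0 kcal/mol plus 1.1 kcal/mol comes to -22.9 kcal/mol; the value computed at B3LYP-D3(BJ)/def2-TZVP is -23.8 kcal/mol, 0.9 kcal/mol away, outside the margin.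

How often such an estimate holds was counted on some computed cases of the class; for further cases it may hold less often.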